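Note to self: one saddle point, several numbers, keep them apart. The step as drawn: `Cl[C:9]#[N+:2][O-:4].FC(F)(F)[C:3](c1ccco1)=[O:6]>>FC(F)(F)[C@:3]1(c2ccco2)[O:4][N:2]=[C:9](Cl)[O:6]1`. On the left, C9 carries the chlorine and is triple-bonded to N2. N2 carries O4, with the formal positive charge on N2 and the formal negative charge on O4. In the other molecule, C3 carries the trifluoromethyl group and a furan ring, and O6 is double-bonded to C3. On the right, C9-O6 and O4-C3 are the two new bonds, O6-C3 drops to a single bond, and C9 and N2 are joined by a double bond. The chlorine is still on C9, and the trifluoromethyl group and furan ring are still on C3. The product holds a five-membered ring.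

As drawn, from left to right, this step is a 1,3-dipolar cycloaddition of a nitrile oxide to a carbonyl group.

How high is the saddle point on the way there? In which kind of energy is that height given, and where does the count begin?

What follows is electronic energy at ωB97M-V/def2-TZVP on geometries from B3LYP-D3(BJ)/def2-SVP in the gas phase, with each barrier counted from the separated molecules, wherever nothing else is named. On that footing the calculation has a barrier of 8.9 kcal/mol in electronic energy above the separated molecules at ωB97M-V/def2-TZVP//B3LYP-D3(BJ)/def2-SVP in the gas phase.

Now the ladder of energy kinds, from the bare electronic energy upward. Zero-point energy is the vibrational energy that a molecule keeps even in its lowest vibrational state. Adding that term, the saddle point stands at a barrier of 9.5 kcal/mol in electronic energy with zero-point energy above the separated molecules at ωB97M-V/def2-TZVP//B3LYP-D3(BJ)/def2-SVP in the gas phase. The barrier, counted from the separated molecules, moves by 0.6 kcal/mol when electronic energy with zero-point energy takes the place of electronic energy at B3LYP-D3(BJ)/def2-SVP in the gas phase: the two values count as about the same.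

Enthalpy is the next rung, with a barrier of 8.6 kcal/mol in enthalpy above the separated molecules at ωB97M-V/def2-TZVP//B3LYP-D3(BJ)/def2-SVP in the gas phase. The barrier, counted from the separated molecules, moves by 0.3 kcal/mol when enthalpy takes the place of electronic energy at B3LYP-D3(BJ)/def2-SVP in the gas phase: the two values count as about the same.

The next rung brings a barrier of 23.3 kcal/mol in free energy (harmonic, 1 atm) above the separated molecules at ωB97M-V/def2-TZVP//B3LYP-D3(BJ)/def2-SVP in the gas phase. Treating the low modes by Grimme's scheme, the computed value is a barrier of 22.6 kcal/mol in free energy (low modes after Grimme, 1 atm) above the separated molecules at ωB97M-V/def2-TZVP//B3LYP-D3(BJ)/def2-SVP in the gas phase. A change of standard state then leads to a barrier of 21.4 kcal/mol in free energy (harmonic, 1 M) above the separated molecules at ωB97M-V/def2-TZVP//B3LYP-D3(BJ)/def2-SVP in the gas phase. With both changes in place, the step has a barrier of 20.7 kcal/mol in free energy (low modes after Grimme, 1 M) above the separated molecules at ωB97M-V/def2-TZVP//B3LYP-D3(BJ)/def2-SVP in the gas phase.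

Up to here every count began at the separated molecules. From the second starting point the climb comes out as a barrier of 13.8 kcal/mol in electronic energy above the complex of the two partners at ωB97M-V/def2-TZVP//B3LYP-D3(BJ)/def2-SVP in the gas phase. The same complex serves as the zero for a barrier of 16.7 kcal/mol in free energy (harmonic, 1 M) above the complex of the two partners at ωB97M-V/def2-TZVP//B3LYP-D3(BJ)/def2-SVP in the gas phase.

Next, the gap between the two zeros. Counted from the complex of the two partners the barrier in electronic energy at B3LYP-D3(BJ)/def2-SVP in the gas phase is 6.6 kcal/mol higher than counted from the separated molecules. The depth of the complex is no sharp number here: in a double-zeta basis close partners borrow each other's basis functions, and that lowers both the complex and the transition state by a few kcal/mol against the separated molecules.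

Last question: where does the step lead?

The step shows a reaction energy of -38.7 kcal/mol in electronic energy between the minima at the two ends of the path at ωB97M-V/def2-TZVP//B3LYP-D3(BJ)/def2-SVP in the gas phase.

The calculation gives a reaction energy of -27.1 kcal/mol in electronic energy between the minima at the two ends of the path at B3LYP-D3(BJ)/def2-SVP in the gas phase.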